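`CCC[C:9]#[N+:2][S-:1].CC(C)(C)[C:8]#[CH:6]`

The bonds that have to be made are C9-C8 and S1-C6, and both form between the two starting molecules. No bond has to be broken outright. C9-N2 and C8-C6 are triple bonds as drawn in the starting materials; each goes down in bond order and stays in place as a ring bond of the product.

The molecule `CCC[C:9]#[N+:2][S-:1]` has its reacting atoms in a row. C9 stands at the carbon end of that row and is triple-bonded to N2, and N2 is bonded to S1, the sulfur end. The drawing puts a formal positive charge on N2 and a formal negative charge on S1. A straight propyl group sits on C9, and S1 carries no other group.

The other molecule, `CC(C)(C)[C:8]#[CH:6]`, is tert-butylacetylene. Its inner alkyne carbon, C8, carries a tert-butyl group, and its terminal alkyne carbon, C6, carries one hydrogen. The quaternary carbon of the tert-butyl group is bonded directly to C8, so that group stands right next to one of the two new bonds.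

The product, `CCC[c:9]1[n:2][s:1][cH:6][c:8]1C(C)(C)C`, is an isothiazole, a five-membered ring with one nitrogen, one sulfur and three carbons, and it carries no formal charges. Going round the ring, the atoms run C9, N2, S1, C6, C8 and back to C9. The propyl group stays on C9, which now sits between N2 and C8. The tert-butyl group stays on C8, so the two alkyl groups end up on neighbouring ring carbons. C6 keeps its hydrogen and sits beside S1.

59 reactions that we have computed ourselves make up a card of this reaction's class: each, as drawn, a 1,3-dipolar cycloaddition of a nitrile sulfide to an alkyne, each with a path that joins its two ends; all of them are computed here along the path that bonds the substituted carbon of the alkyne to the carbon end of the dipole, and vary in the group on the nitrile sulfide's carbon and in the group on the triple bond; the same holds of this reaction, which is not one of them. The level is ωB97M-V/def2-TZVP//B3LYP-D3(BJ)/def2-SVP in the gas phase, the energies are electronic, and a barrier counts from the separated molecules. The card's barriers have a median of 6.8 kcal/mol, which is the card's estimate for this reaction; eight of ten lie between 5.0 kcal/mol and 13.3 kcal/mol. How far such an estimate carries, the members show: left out in turn and given the median of the others, they are missed by 3.2 kcal/mol on the mean; for 37% of them the estimate lies within two kcal/mol. This reaction's calculated barrier is 16.4 kcal/mol. That lies over the upper end of the span of the card's middle eight tenths. The estimate came out 9.6 kcal/mol too low, a miss larger than the card's mean error of 3.2 kcal/mol. At the saddle point, for C9-C8 the card's middle eight tenths run from 2.31 Å to 2.45 Å; the median of all, 2.40 Å, is the estimate; the calculated length, 2.44 Å, lies 0.04 Å from it; for S1-C6 the card's middle eight tenths run from 2.55 Å to 2.75 Å; the median of all, 2.65 Å, is the estimate; the calculated length, 2.63 Å, lies 0.02 Å from it. S1-C6 is the longer of the two forming bonds in the card's estimate and in the calculation alike. Judged by how far the bond changes have come, the transition state is early.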